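Take the diene `[CH2:9]=[CH:2][CH:4]=[CH2:8]` and the dienophile `CC[C:7](C=O)=[CH2:1]`: does it matter for the barrier whether they meet on the exo path or on the endo path?

The reaction as drawn is `[CH2:9]=[CH:2][CH:4]=[CH2:8].CC[C:7](C=O)=[CH2:1]>>CC[C@:7]1(C=O)[CH2:8][CH:4]=[CH:2][CH2:9][CH2:1]1`. Start by reading the labels. C8 and C9 are the two methylene ends of the diene, and C2 and C4 are its two inner carbons. On the partner, C1 is the methylene end of the double bond, while C7 carries the ethyl group and the formyl group. Two bonds form, C9-C1 and C8-C7, and a ring of six atoms closes to give `CC[C@:7]1(C=O)[CH2:8][CH:4]=[CH:2][CH2:9][CH2:1]1`. C2-C4 rises to a double bond. C9-C2, C4-C8 and C1-C7 each drop to a single bond. C7 ends up as a ring carbon with the ethyl group and the formyl group still on it.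

Both paths make and break these very bonds, and both end at this drawn product. What separates them is a name. On the endo path the formyl group points towards the diene's two inner carbons; on the exo path it points away from them. On both paths the formyl group is s-cis, with its oxygen on the same side of its bond to C7 as the double bond C1-C7.

That leaves three things to ask of each path. Which of the two new bonds has come further at the transition state? Where along the path does that transition state sit? And how high is the barrier?

To track the bonds, fix the yardstick: bond orders are Wiberg bond orders in the IAO basis, at B3LYP-D3(BJ)/def2-SVP. Take the exo path, where the methylene end C9 meets the methylene end C1, and the other diene end C8 meets C7, the carbon with the two substituents. At the exo transition state, C9-C1 is further along than C8-C7. The endo path pairs the very same atoms. C9-C1 is further along than C8-C7 at the endo transition state. Where do these saddle points sit between the starting molecules and the product? The transition state is early in both paths.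

Now for the energies, the part a chemist planning this reaction turns to next. The level is ωB97M-V/def2-TZVP//B3LYP-D3(BJ)/def2-SVP in the gas phase, the energies are given in electronic energy and a barrier is counted from the separated molecules, unless something else is named. Both paths start from one pair of molecules, and their barriers can stand side by side. The barrier in electronic energy above the separated molecules at ωB97M-V/def2-TZVP//B3LYP-D3(BJ)/def2-SVP in the gas phase on the exo path, 19.9 kcal/mol, and that on the endo path, 19.2 kcal/mol, are about the same. As for the gap, the barrier in electronic energy above the separated molecules at ωB97M-V/def2-TZVP//B3LYP-D3(BJ)/def2-SVP in the gas phase of the endo path and that of the exo path lie 0.7 kcal/mol apart, which counts as about the same. For the choice between exo and endo, the endo path and the exo path lie too close to name a winner.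

Do the two transition states differ in how far their bonds have moved? The two paths are about the same in the mean share of their change in bond order that the two forming bonds have made, the share of its change in bond order that C9-C1 has made, the share of its change in bond order that C8-C7 has made and the synchronicity, all at the transition state. What about the product end of each path? The reaction energy in electronic energy between the separate, relaxed molecules of the two sides at ωB97M-V/def2-TZVP//B3LYP-D3(BJ)/def2-SVP in the gas phase on the exo path, -42.8 kcal/mol, and that on the endo path, -42.8 kcal/mol, are about the same. And the energies from the method that built the geometries? The barrier in electronic energy above the separated molecules at B3LYP-D3(BJ)/def2-SVP in the gas phase on the exo path, 12.8 kcal/mol, and that on the endo path, 12.2 kcal/mol, are about the same.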